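Notes to self on the cycloaddition of `[CH:1]#[N+:4][O-:7]` with `[CH2:3]=[C:9](CC)C(=O)OC`, written down properly this time.

The ring first. The reacting atoms close a ring of five: C1, N4 and O7 from the three-atom partner, C9 and C3 from the alkene. In labels the partners are `[CH:1]#[N+:4][O-:7]` and `CC[C:9](C(=O)OC)=[CH2:3]`, and the product is `CC[C@:9]1(C(=O)OC)[CH:1]=[N:4][O:7][CH2:3]1`. C1 is the carbon end with one hydrogen, N4 carries the formal positive charge, O7 the formal negative one. On the alkene, C3 is the methylene end, and C9 bears the ethyl group and the methyl ester group. In the transition state the ester carbonyl group is s-trans to the reacting C9-C3 double bond.

Bookkeeping of the bonds. C1-C9 forms. O7-C3 forms. C1-N4 is drawn triple in the reactant and double in the product. C9-C3 drops to a single bond. In the product C9 has four carbon neighbours and is a stereocentre, and the formal charges on N4 and O7 are gone.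

Questions to carry along the path. Where do the atoms of the two new bonds stand near the start of the stretch, and what is the energy there? Where on the path does the transition state lie? How high is the barrier? Do the bond changes come in one go or in separate phases? Where does each new bond reach its midpoint? How do things stand near the product end?

Conventions, said once. For the energies: unless something else is named, an energy here is an electronic energy at B3LYP-D3(BJ)/def2-SVP in the gas phase, and a barrier is counted from the complex of the two partners. For the bonding measures: the bond orders are of Wiberg's kind, in the IAO basis and the charges are IAO charges.

Start at the reactant end and look at the two gaps that must close, carbon to carbon and oxygen to carbon: at 3% of the stretch of the path in which the bonds change the electronic energy at B3LYP-D3(BJ)/def2-SVP in the gas phase is 8.5 kcal/mol above the complex of the two partners, with C1-C9 at 2.61 Å (bond order 0.05), O7-C3 at 2.52 Å (0.06).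

Next thing to locate is the top of the profile. According to the calculation, the transition state comes at 36% of the stretch of the path in which the bonds change. On its character, judged by how far the bond changes have come, the transition state is early. At that spot the same two contacts are worth writing down: at 36% of the stretch of the path in which the bonds change the electronic energy at B3LYP-D3(BJ)/def2-SVP in the gas phase is 15.6 kcal/mol above the complex of the two partners, with C1-C9 at 2.21 Å (bond order 0.29), O7-C3 at 2.25 Å (0.27).

The height itself comes out as a 15.6 kcal/mol barrier in electronic energy above the complex of the two partners at B3LYP-D3(BJ)/def2-SVP in the gas phase. A single-point energy on the same geometries gives an 18.2 kcal/mol barrier in electronic energy above the complex of the two partners at ωB97M-V/def2-TZVP//B3LYP-D3(BJ)/def2-SVP in the gas phase.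

Now the question of phases. Computed bond orders followed over the whole stretch say that along the path the bonds change in one stage. For the midpoints of the two new bonds, C1-C9 is half changed at 50% of the stretch of the path in which the bonds change, and O7-C3 is half changed at 54% of that stretch.

Last stop is near the product end. What to check there is the same pair of contacts in the closing ring, plus the energy relative to the starting complex: at 75% of the stretch of the path in which the bonds change the electronic energy at B3LYP-D3(BJ)/def2-SVP in the gas phase is 4.6 kcal/mol below the complex of the two partners, with C1-C9 at 1.74 Å (bond order 0.79), O7-C3 at 1.90 Å (0.68).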